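`CC(C)(c1ccccc1F)[CH:4]=[O+:3][BH3-:8]`

C4 is a formyl carbon: it carries one hydrogen of its own, a double bond to O3, and a single bond to a saturated quaternary carbon. That neighbouring carbon bears two methyl groups and a benzene ring, and the ring has a fluorine on the position next to its point of attachment. O3, the carbonyl oxygen, joins the aldehyde to boron and carries a formal positive charge as drawn. B8 sits on O3, has three hydrogens, of which H8 is one, and carries a formal negative charge. The starting molecule is the adduct of this aldehyde and borane, one species with its two halves already joined through O3. As drawn, the step runs `CC(C)(c1ccccc1F)[CH:4]=[O+:3][BH3-:8]>>CC(C)(c1ccccc1F)[CH2:4][O:3][BH2:8]`. H8 moves from boron to carbon within this one molecule: the B8-H8 bond breaks and the H8-C4 bond forms, in the same step in which C4-O3 drops to a single bond. The product is neutral as drawn: C4 now bears two hydrogens, and O3 links it by single bonds to B8, which now bears two hydrogens. A card (the numbers of one class's reactions, counted together) of this reaction's class rests on 44 reactions that we have computed ourselves; each is, as drawn, a hydride shift from boron to carbon in the Lewis adduct of a borane and a carbonyl compound; without exception they start from the adduct of formaldehyde, an aldehyde whose formyl group stands on a saturated carbon, methyl glyoxylate, or a ketone, and borane or dimethylborane, and have their barrier counted from that adduct, not from the free reactants. Energies are electronic energies at ωB97M-V/def2-TZVP//B3LYP-D3(BJ)/def2-SVP in the gas phase; a barrier counts from the minimum at the reactant end of the path. The barriers on the card centre on a median of 13.2 kcal/mol and, for eight of ten, stay between 11.0 kcal/mol and 14.8 kcal/mol. The card's test on itself: each member is left out in turn and given the median of the others; the mean absolute error is 1.1 kcal/mol, and 82% of the estimates lie within two kcal/mol. The estimate for this reaction is 13.2 kcal/mol: the median of the members beside it. This reaction's own calculation finds a barrier of 13.3 kcal/mol. That lies inside the span of the card's middle eight tenths. The estimate missed by 0.1 kcal/mol, too low; that is smaller than the card's mean error of 1.1 kcal/mol. At the saddle point, H8-C4: between 1.95 Å and 2.12 Å in eight of ten of the card's reactions, 2.06 Å by the card's estimate, 2.09 Å in the calculation; B8-H8: between 1.24 Å and 1.26 Å in eight of ten of the card's reactions, 1.24 Å by the card's estimate, 1.24 Å in the calculation.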